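Look at the reactant, `C[C:4](=O)[O:1]/[CH:3]=[N:2]/c1ccccc1`, and start at the nitrogen. N2 carries the phenyl ring and is double-bonded to C3. C3 carries one hydrogen and O1. O1 is bonded to C4, the carbonyl carbon of an acetyl group, and C4 also carries a methyl group. What stands next to N2, then? C3, then O1, then the acetyl group.

Now read the whole step: `C[C:4](=O)[O:1]/[CH:3]=[N:2]/c1ccccc1>>C[C:4](=O)[N:2](c1ccccc1)[CH:3]=[O:1]`. The step drawn here, read from left to right, is a Mumm rearrangement.

What differs between the two sides? N2-C4 forms and O1-C4 breaks. The acetyl group has moved from O1 to N2. On the right, N2 is bonded to three carbons: one of the phenyl ring, C4 and C3. C3-O1 rises to a double bond, and C3-N2 drops to a single bond. C3, with its hydrogen and O1, is now a formyl group. The phenyl ring and the methyl group stand unchanged on both sides.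

Write down four questions. How high is the barrier? From which point do you count it? How does the number change from one level of theory to another? And where does the step end in energy?

Any energy needs a convention. For this class, unless something else is named, an energy here is an electronic energy at ωB97M-V/def2-TZVP on geometries from B3LYP-D3(BJ)/def2-SVP in the gas phase, and a barrier is counted from the reactant at its lowest located minimum.

How high, then? The calculation finds a 20.5 kcal/mol barrier in electronic energy above the reactant at its lowest located minimum at ωB97M-V/def2-TZVP//B3LYP-D3(BJ)/def2-SVP in the gas phase for this step.

From which point do you count? The step starts from one molecule, so there are no two partners to separate. The minimum at the reactant end of the path is a starting point of its own. From that minimum, the path carries a 20.5 kcal/mol barrier in electronic energy above the minimum at the reactant end of the path at ωB97M-V/def2-TZVP//B3LYP-D3(BJ)/def2-SVP in the gas phase.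

Now keep the geometries and change the level. What becomes of the number? In the calculation, the barrier in electronic energy above the reactant at its lowest located minimum in the gas phase, always with the saddle point and the minima on both sides as optimised at B3LYP-D3(BJ)/def2-SVP, comes to 18.6 kcal/mol at B3LYP-D3(BJ)/def2-SVP, 22.5 kcal/mol at M06-2X/6-311+G(d,p), 23.2 kcal/mol at M06-2X/def2-TZVP, 20.7 kcal/mol at ωB97X-D/def2-TZVP and 20.5 kcal/mol at ωB97M-V/def2-TZVP.

What does each shift come to, set beside the level that gave the geometries? Set against B3LYP-D3(BJ)/def2-SVP, M06-2X/6-311+G(d,p)//B3LYP-D3(BJ)/def2-SVP raises the barrier, counted from the reactant at its lowest located minimum, by 3.9 kcal/mol, both in electronic energy in the gas phase. Next in line, set against B3LYP-D3(BJ)/def2-SVP, M06-2X/def2-TZVP//B3LYP-D3(BJ)/def2-SVP raises the barrier, counted from the reactant at its lowest located minimum, by 4.6 kcal/mol, both in electronic energy in the gas phase. And for the third, set against B3LYP-D3(BJ)/def2-SVP, ωB97X-D/def2-TZVP//B3LYP-D3(BJ)/def2-SVP raises the barrier, counted from the reactant at its lowest located minimum, by 2.1 kcal/mol, both in electronic energy in the gas phase.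

Where does the step lead? Look again at the right-hand side, with the acetyl group and the formyl group both on N2. The step ends with a -14.8 kcal/mol reaction energy in electronic energy between the minima at the two ends of the path at ωB97M-V/def2-TZVP//B3LYP-D3(BJ)/def2-SVP in the gas phase. The path closes with a -16.2 kcal/mol reaction energy in electronic energy between the minima at the two ends of the path at B3LYP-D3(BJ)/def2-SVP in the gas phase.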